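`CC(C)[C:7](=[CH2:4])[CH2:8][N+:6](C)(C)[O-:3]`

What changes in this rearrangement when the isopropyl group on C7 is replaced by a propanoyl group?

Start with the drawings, and take the isopropyl member: `CC(C)[C:7](=[CH2:4])[CH2:8][N+:6](C)(C)[O-:3]>>CC(C)[C:7]([CH2:4][O:3][N:6](C)C)=[CH2:8]`. The propanoyl member is drawn the same way: `CCC(=O)[C:7](=[CH2:4])[CH2:8][N+:6](C)(C)[O-:3]>>CCC(=O)[C:7]([CH2:4][O:3][N:6](C)C)=[CH2:8]`. The oxygen O3 sits on the positively charged nitrogen N6, which carries two methyl groups and is tied to the methylene carbon C8. C7 stands next to C8 and next to the other methylene end, C4, and the varied group sits on C7. That group is next to both reacting carbons and on neither of them. The bond C4-O3 forms and the bond C8-N6 breaks. C7-C8 rises to a double bond and C4-C7 drops to a single bond.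

From the structures alone, the forecaster reasoned that the allyl carbons would carry a delocalized partial negative charge at the transition state. The forecaster judged that the propanoyl carbonyl would take up electron density from them and would make C4 more electrophilic toward O3. It expected the isopropyl group to offer nothing of this sort. It thought that conjugation in the propanoyl reactant would offset part of that gain. The forecaster concluded that the propanoyl member would have the lower barrier, and it guessed a size for the gap.

Now to the energies. The level is ωB97M-V/def2-TZVP//B3LYP-D3(BJ)/def2-SVP in the gas phase, the energies are given in electronic energy and a barrier is counted from the reactant at its lowest located minimum, unless something else is named. On the direction of the effect, the blind forecast that the propanoyl member would have the lower barrier holds: the barrier in electronic energy above the reactant at its lowest located minimum at ωB97M-V/def2-TZVP//B3LYP-D3(BJ)/def2-SVP in the gas phase for the propanoyl member, 17.3 kcal/mol, is lower than that for the isopropyl member, 25.0 kcal/mol. The blind forecast of 2.5 kcal/mol for the gap by which the propanoyl member would lie below the other, both barriers taken in electronic energy above the reactant at its lowest located minimum at ωB97M-V/def2-TZVP//B3LYP-D3(BJ)/def2-SVP in the gas phase, came out 5.2 kcal/mol too small. In the calculation, the barrier in electronic energy above the reactant at its lowest located minimum at ωB97M-V/def2-TZVP//B3LYP-D3(BJ)/def2-SVP in the gas phase of the isopropyl member lies 7.7 kcal/mol above that of the propanoyl member.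

Now look at each transition state, one bond at a time. The varied group stands on C7, and C4 is one of its neighbours. The bond to ask about there is C4-O3. C4-O3 at the transition state of the isopropyl member, 2.20 Å, is longer than that bond at the transition state of the propanoyl member, 1.98 Å. The other neighbour of C7 is C8, and the bond to ask about there is C8-N6. C8-N6 at the transition state of the propanoyl member, 1.96 Å, is shorter than that bond at the transition state of the isopropyl member, 2.18 Å.

Bond orders are Wiberg bond orders in the IAO basis, at B3LYP-D3(BJ)/def2-SVP. How far has each bond come? For the pair, the mean share of their change in bond order that the two forming and breaking bonds have made at the transition state of the propanoyl member, 43%, and that at the transition state of the isopropyl member, 46%, are about the same. Within each member, at the transition state of the isopropyl member, C4-O3 is less advanced than C8-N6, and C8-N6 and C4-O3 are about equally far along at the transition state of the propanoyl member. How evenly do the two bonds change? The synchronicity at the transition state of the isopropyl member, 0.68, is smaller than that at the transition state of the propanoyl member, 0.96. Along the path as a whole, the transition state is central in both members.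

Where does the step end? The reaction energy in electronic energy between the reactant and the product, each at its lowest located minimum at ωB97M-V/def2-TZVP//B3LYP-D3(BJ)/def2-SVP in the gas phase for the isopropyl member, -11.7 kcal/mol, is lower than that for the propanoyl member, -10.6 kcal/mol.

Does the C4-O3 distance at the transition state go with the barrier here?

In this pair the lower barrier in electronic energy above the reactant at its lowest located minimum at ωB97M-V/def2-TZVP//B3LYP-D3(BJ)/def2-SVP in the gas phase goes with the shorter C4-O3 distance at the transition state.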